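`CC(=O)O[C:4]1=[CH:8][C:7](=O)[C@H:5]1C`

Look at what stays the same in both reactions. Each starts from a four-membered ring that holds a ketone carbon, C7, a carbon C5 bearing a hydrogen and a methyl group, and the ring double bond C8-C4. You have the acetoxy member, `CC(=O)O[C:4]1=[CH:8][C:7](=O)[C@H:5]1C>>CC(=O)O/[C:4]([CH:8]=[C:7]=O)=[CH:5]/C`, and the pentafluorophenyl member, `C[C@@H:5]1[C:7](=O)[CH:8]=[C:4]1c1c(F)c(F)c(F)c(F)c1F>>C/[CH:5]=[C:4](/c1c(F)c(F)c(F)c(F)c1F)[CH:8]=[C:7]=O`.

What happens to that ring? You can read it straight off the drawings: C7-C5 breaks and the ring opens to a chain. C7-C8 rises to a double bond, C4-C5 rises to a double bond, and C8-C4 drops to a single bond.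

And what differs? One group, the one on C4: an acetoxy group, attached through oxygen, in one member, and a pentafluorophenyl ring, attached through carbon, in the other. No bond to C4 forms or breaks as drawn, but C4 stands next to C5, one end of the breaking bond. Does a change at that position reach the barrier? Does it reach the transition state?

Take the barrier. For the energies, the setting, unless another is named: electronic energy, ωB97M-V/def2-TZVP//B3LYP-D3(BJ)/def2-SVP, the gas phase; a barrier is measured from the reactant at its lowest located minimum. In the calculation, going from the pentafluorophenyl member to the acetoxy member lowers the barrier in electronic energy above the reactant at its lowest located minimum at ωB97M-V/def2-TZVP//B3LYP-D3(BJ)/def2-SVP in the gas phase by 3.8 kcal/mol, from 33.7 kcal/mol to 29.9 kcal/mol.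

Now look at the two transition states. The bond orders are of Wiberg's kind, in the IAO basis, at B3LYP-D3(BJ)/def2-SVP. The bond to ask about is C7-C5, the one that breaks, with the neighbour of C4 at one end. How far has it come in each member? The share of its change in bond order that C7-C5 has made at the transition state of the pentafluorophenyl member, 61%, and that at the transition state of the acetoxy member, 58%, are about the same. And where does each saddle point stand on the path? The transition state of the acetoxy member is central, while the transition state of the pentafluorophenyl member is late.

Where does each reaction end, once the chain stands open as drawn? The calculation has it that the reaction energy in electronic energy between the reactant and the product, each at its lowest located minimum at ωB97M-V/def2-TZVP//B3LYP-D3(BJ)/def2-SVP in the gas phase for the pentafluorophenyl member, 1.3 kcal/mol, and that for the acetoxy member, 2.1 kcal/mol, are about the same.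

What do the barriers look like at the level that supplied the geometries? You can set this beside the pair you saw above: the barrier in electronic energy above the reactant at its lowest located minimum at B3LYP-D3(BJ)/def2-SVP in the gas phase for the acetoxy member, 26.5 kcal/mol, is lower than that for the pentafluorophenyl member, 30.7 kcal/mol.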